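`C[C:4]#[CH:9].C1CC1[S:5][OH:6]>>C/[CH:4]=[CH:9]/[S@:5](C1CC1)=[O:6]` and `C[C:4]#[CH:9].Fc1ccccc1[S:5][OH:6]>>C/[CH:4]=[CH:9]/[S@@:5](c1ccccc1F)=[O:6]`

The two reactions shown share their class: either one, taken from left to right as drawn, is a syn addition of a sulfenic acid to an alkyne over five centres, giving the vinyl sulfoxide.

The single change between the two structures is the group on S5: a cyclopropyl ring in the cyclopropyl member, a 2-fluorophenyl ring in the 2-fluorophenyl member. In each member the left-hand side holds two separate molecules. One is the alkyne, with a methyl group on C4 and a hydrogen on C9. The other is the sulfenic acid, in which S5 carries the varied group and O6, and O6 carries H6. The right-hand side holds one molecule, the vinyl sulfoxide. It has two bonds that the left-hand side lacks, C4-H6 and C9-S5, and O6-H6 is gone. C4-C9, a triple bond on the left, is drawn as a double bond on the right, and the sulfur-oxygen bond, single on the left, is drawn double. On both sides the varied group stands directly on S5, an atom whose bonds change, and is joined to it through a ring carbon. In the cyclopropyl member that carbon belongs to a three-membered ring. In the 2-fluorophenyl member it belongs to a benzene ring, with the fluorine on the neighbouring ring carbon.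

At neither level is a structure relaxed again: reactants and products stand as optimised at B3LYP-D3(BJ)/def2-SVP; two reaction energies within 1.0 kcal/mol of each other are too close to call; otherwise the more negative one is named as the lower; for both members the reaction energy is taken between the separate, relaxed molecules of the two sides, right-hand side less left-hand side; neither the kind of energy nor the medium changes: each number is an electronic reaction energy in the gas phase.

The reaction energies at B3LYP-D3(BJ)/def2-SVP are -26.3 kcal/mol (the cyclopropyl member) and -24.0 kcal/mol (the 2-fluorophenyl member), so that the cyclopropyl member lies 2.3 kcal/mol lower.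

At B3LYP-D3(BJ)/def2-TZVP the reaction energy of the cyclopropyl member is -30.7 kcal/mol and that of the 2-fluorophenyl member -29.8 kcal/mol: a difference of 0.9 kcal/mol, too close to call.

Subtracting the cyclopropyl member's reaction energy from the 2-fluorophenyl member's gives the energy of a formal exchange: the 2-fluorophenyl member's reaction forwards, the cyclopropyl member's backwards.

Putting B3LYP-D3(BJ)/def2-TZVP in place of B3LYP-D3(BJ)/def2-SVP shifts the cyclopropyl member's reaction energy by -4.4 kcal/mol and the 2-fluorophenyl member's by -5.8 kcal/mol; with its sign, the difference is +2.3 kcal/mol before and +0.9 kcal/mol after the change, 1.4 kcal/mol apart.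

The count for this class covers 279 pairs built from 200 reactions: 0.5 kcal/mol is the median size of a difference's change, 5.9 kcal/mol that of a reaction energy's shift; in eight pairs out of ten the change is 1.2 kcal/mol or less; for the 191 pairs that can be ranked at B3LYP-D3(BJ)/def2-SVP, the ranking at B3LYP-D3(BJ)/def2-TZVP is the same in 155, reversed in none and too close to call in 36; the pairs counted for the class include this pair.

On a further pair from this class, carry the difference at B3LYP-D3(BJ)/def2-SVP over unchanged; eight times out of ten the difference at B3LYP-D3(BJ)/def2-TZVP lies within 1.2 kcal/mol of that; of the 191 ranked pairs the ranking survives in 155; for a single reaction energy the median shift is 5.9 kcal/mol: at least twice a difference's 0.5 kcal/mol; the 1.2 kcal/mol reflects how the differences scatter, not how accurate either level is.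

For this pair the rule is off by 1.4 kcal/mol, a miss outside the 1.2 kcal/mol that covers eight pairs in ten; the ranking that can be given at B3LYP-D3(BJ)/def2-SVP, with the cyclopropyl member lower, is too close to call at B3LYP-D3(BJ)/def2-TZVP.

How often such an estimate holds was counted on some computed cases of the class; for further cases it may hold less often.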